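`COC(=O)C[N+:8]([B-:7](Cl)(Cl)[CH2:3][CH:5]=[CH2:4])=[CH2:9]`

Take the ring of six atoms in which the bonds change: B7, C3, C5, C4, C9 and N8, in that order around the loop, with N8 bonded back to B7. The step as drawn is `COC(=O)C[N+:8]([B-:7](Cl)(Cl)[CH2:3][CH:5]=[CH2:4])=[CH2:9]>>COC(=O)C[N:8]([B:7](Cl)Cl)[CH2:9][CH2:4][CH:5]=[CH2:3]`. As drawn, from left to right, this step is a transfer of the allyl group from boron to the imine carbon within the adduct of an allylborane with an imine, over a ring of six, giving an aminoborane.

Now read the reactant atom by atom. Boron carries two chlorine atoms and the allyl group, attached through C3, and it bears a negative formal charge. N8 bears the positive formal charge and is double-bonded to C9, a methylene end. The other group on N8 is a methylene carrying the ester group. C4 is the terminal alkene carbon, double-bonded to C5.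

Comparing the two drawings gives the bookkeeping. C4-C9 forms and C3-B7 breaks. C5-C3 rises to a double bond, while C4-C5 and N8-C9 each drop to a single bond. The allyl group ends up on C9, attached through what was its other end. That leaves the open questions. Does the carbon-carbon bond start forming while boron still holds C3? Which of the two bonds moves first? Does the path pause anywhere? How high is the climb?

At the saddle point the six atoms of the ring lie roughly as in the chair form of cyclohexane. The optimised structure there has C4-C9 at 2.07 Å and C3-B7 at 1.75 Å at the transition state. For scale, the product has a C4-C9 distance of 1.54 Å at the product end of the path, and the reactant has a C3-B7 distance of 1.64 Å at the reactant end of the path.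

Lengths are one measure of progress, and bond orders are another. Here, the bond orders are of Wiberg's kind, in the IAO basis and the charges are IAO charges, at B3LYP-D3(BJ)/def2-SVP. C4-C9 has covered 41% of the way to its product bond order at the transition state, and C3-B7 has covered 21% of the way to its product bond order. Along the path C3-B7 lags behind C4-C9. Around the rest of the ring, the calculation has a bond order of 1.39 for N8-C9 at the transition state and a bond order of 0.90 for B7-N8. This is an early transition state. As for a pause, the path has a single stage.

Does charge build up on the two carbons that meet? For C4, the calculation puts a charge of -0.32 e on C4 at the reactant end of the path beside a charge of -0.30 e on C4 at the transition state. For C9, it puts a charge of -0.04 e on C9 at the reactant end of the path beside a charge of -0.08 e on C9 at the transition state.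

Now for the height of the climb. The setting, unless another is named: enthalpy, ωB97M-V/def2-TZVP//B3LYP-D3(BJ)/def2-SVP, the gas phase, with a barrier measured from the minimum at the reactant end of the path. How much does the answer depend on the method? Keeping the structures of the saddle point and of the minima on both sides as B3LYP-D3(BJ)/def2-SVP gave them, the barrier in enthalpy above the minimum at the reactant end of the path in the gas phase is 3.1 kcal/mol at B3LYP-D3(BJ)/def2-SVP, 3.4 kcal/mol at M06-2X/6-31G(d), 2.2 kcal/mol at PBE0-D3(BJ)/def2-TZVP, 4.0 kcal/mol at ωB97X-D/def2-SVP and 6.0 kcal/mol at ωB97M-V/def2-TZVP. And the medium? The barrier, counted from the reactant at its lowest located minimum, rises by 1.9 kcal/mol on the way from the gas phase into the SMD (solvation model based on density) continuum model of acetonitrile, at B3LYP-D3(BJ)/def2-SVP, in electronic energy.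

Where does the step end? For the whole step, the calculation has a reaction energy that comes to -21.7 kcal/mol in enthalpy between the minima at the two ends of the path at ωB97M-V/def2-TZVP//B3LYP-D3(BJ)/def2-SVP in the gas phase.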